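`CO[c:1]1[cH:6][cH:5]o[cH:9]1.Fc1ccccc1C[CH:8]=[O:7]`

Two bonds have to be made, C9-C8 and C5-O7, in this step: `CO[c:1]1[cH:6][cH:5]o[cH:9]1.Fc1ccccc1C[CH:8]=[O:7]>>CO[C:1]1=[CH:6][C@H:5]2O[C@@H:9]1[C@H:8](Cc1ccccc1F)[O:7]2`. Nothing has to break outright. C8-O7 drops to a single bond. C1-C6 rises to a double bond. C9-C1 and C6-C5 each drop to a single bond.

The step drawn here, read from left to right, is a hetero-Diels-Alder reaction of a diene with a heterodienophile.

I look at the five-membered ring. C5 and C9 flank the ring oxygen, and the methoxy group stands on C1. The other partner brings C8 and O7, and C8 carries the methylene with the fluorinated benzene ring. So C9 takes the carbon end and C5 takes the oxygen end.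

The calculation locates the saddle point at B3LYP-D3(BJ)/def2-SVP, exo, with the reacting atoms in a ring of six atoms. The minima on both sides come from that level too. Every other level is a single point on those structures. So my questions are plain. What does each other level do to the barrier? How high is the barrier at each one? And what does each give for the reaction energy?

I need a convention now: unless something else is named, an energy here is an electronic energy at B3LYP-D3(BJ)/def2-SVP in the gas phase and a barrier is counted from the separated molecules.

I take the shifts one at a time. I begin with the level nearest in name. With B3LYP-D3(BJ)/def2-SVP as the reference, B3LYP/def2-SVP//B3LYP-D3(BJ)/def2-SVP gives a barrier, counted from the separated molecules, that is 8.4 kcal/mol higher, in electronic energy in the gas phase. Now a different functional, with two basis sets to take in turn. With B3LYP-D3(BJ)/def2-SVP as the reference, M06-2X/6-311+G(d,p)//B3LYP-D3(BJ)/def2-SVP gives a barrier, counted from the separated molecules, that is 2.4 kcal/mol higher, in electronic energy in the gas phase. The second basis set comes next. With B3LYP-D3(BJ)/def2-SVP as the reference, M06-2X/def2-TZVP//B3LYP-D3(BJ)/def2-SVP gives a barrier, counted from the separated molecules, that is 4.3 kcal/mol higher, in electronic energy in the gas phase. Another functional now, on that same basis set. With B3LYP-D3(BJ)/def2-SVP as the reference, PBE0-D3(BJ)/def2-TZVP//B3LYP-D3(BJ)/def2-SVP moves the barrier, counted from the separated molecules, by no more than 0.3 kcal/mol, in electronic energy in the gas phase: the two values count as about the same. Last, I return to the basis set I started from. With B3LYP-D3(BJ)/def2-SVP as the reference, ωB97X-D/def2-SVP//B3LYP-D3(BJ)/def2-SVP gives a barrier, counted from the separated molecules, that is 1.3 kcal/mol higher, in electronic energy in the gas phase.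

Now the barriers themselves, in the same order: one set of structures, the saddle point and the minima on both sides as optimised at B3LYP-D3(BJ)/def2-SVP, gives a barrier in electronic energy above the separated molecules in the gas phase of 15.3 kcal/mol at B3LYP-D3(BJ)/def2-SVP, 23.7 kcal/mol at B3LYP/def2-SVP, 17.7 kcal/mol at M06-2X/6-311+G(d,p), 19.6 kcal/mol at M06-2X/def2-TZVP, 15.0 kcal/mol at PBE0-D3(BJ)/def2-TZVP and 16.6 kcal/mol at ωB97X-D/def2-SVP.

The two sides of the step remain to be compared. I start from a reaction energy of -1.9 kcal/mol between the separate, relaxed molecules of the two sides, in electronic energy at B3LYP-D3(BJ)/def2-SVP in the gas phase. Then comes a reaction energy of 6.0 kcal/mol between the separate, relaxed molecules of the two sides, in electronic energy at B3LYP/def2-SVP//B3LYP-D3(BJ)/def2-SVP in the gas phase. I note a reaction energy of -5.5 kcal/mol between the separate, relaxed molecules of the two sides, in electronic energy at M06-2X/6-311+G(d,p)//B3LYP-D3(BJ)/def2-SVP in the gas phase. Beside it I write a reaction energy of -3.7 kcal/mol between the separate, relaxed molecules of the two sides, in electronic energy at M06-2X/def2-TZVP//B3LYP-D3(BJ)/def2-SVP in the gas phase. Next stands a reaction energy of -6.1 kcal/mol between the separate, relaxed molecules of the two sides, in electronic energy at PBE0-D3(BJ)/def2-TZVP//B3LYP-D3(BJ)/def2-SVP in the gas phase. I close with a reaction energy of -6.1 kcal/mol between the separate, relaxed molecules of the two sides, in electronic energy at ωB97X-D/def2-SVP//B3LYP-D3(BJ)/def2-SVP in the gas phase.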